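The forecaster saw the structures and was told which bonds change, but it had no number from the calculation. The reaction is drawn as `c1c(c(C)ccc1)Nc1nc(nc(n1)C[N:8]1CCC[C@@H]1c1nc2ccccc2s1)N.[Cl:7][CH2:1]C(NC)=O>>CNC(=O)[CH2:1][N@@+:8]1(Cc2nc(N)nc(Nc3ccccc3C)n2)CCC[C@@H]1c1nc2ccccc2s1.[Cl-:7]`. In kind, the step is a displacement of halide from an alkyl halide by a tertiary amine.

In the drawing, N8 is the nitrogen of the five-membered ring of the substrate. The same ring carries a benzothiazole group on the carbon next to N8, and N8 also bears a methylene group linked to the triazine ring. C1 is the methylene carbon of the chloroacetamide, bonded to Cl7 and to the amide carbonyl carbon. N8-C1 forms and C1-Cl7 breaks. In the product N8 bears a formal positive charge and Cl7 stands as chloride.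

How high should the barrier be? The forecaster reasoned that two neutral molecules becoming a cation and an anion would pay heavily for the separation of charge. It expected the amide carbonyl next to C1 to ease the substitution. The forecaster thought the groups around N8 would make it a poor nucleophile and raise the barrier. It reasoned that bringing two molecules together would add a further penalty in free energy.

How long should the two changing bonds be at the transition state? The forecaster reasoned that the transfer of charge would demand a C1-Cl7 bond stretched past its resting length. It expected the groups around N8 to keep N8-C1 longer than the final bond, with that bond substantially formed.

Now the calculation. OrbMol v2 (a neural network potential) produced both energies and geometries. Throughout, the zero is the separate molecules, in gas-phase free energy (298 K and 1 atm, low modes after Grimme), unless noted.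

How high does the barrier lie, then? The calculation arrives at a barrier that comes to 34.4 kcal/mol. The blind guess of 31.0 kcal/mol for the barrier came out 3.4 kcal/mol too low. The barrier is that of one starting conformer.

How far have the two bonds changed at the saddle point? Wiberg bond orders and charges are from GFN2-xTB. The optimised structure shows an N8-C1 bond order of 0.37 in the transition structure beside a C1-Cl7 bond order of 0.47.

And the charge between the two partners? The substrate has given up charge at the saddle point, and the chloroacetamide has taken up charge at the transition state.

What of the breaking bond? The computed geometries have C1-Cl7 at 1.80 Å at the path's reactant end and C1-Cl7 measuring 2.36 Å at the saddle point. The guess of 2.38 Å for C1-Cl7 was 0.02 Å too long.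

What of the forming bond? Here the geometries show N8-C1 at 2.03 Å in the transition structure and N8-C1 measuring 1.51 Å at the end of the path. The blind forecast of 2.02 Å for N8-C1 at the saddle ended up 0.01 Å too short. The potential aims to copy ωB97M-V with def2-TZVPD.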